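`C[Si](C)(C)Cc1ccc[n:3][c:8]1[N:7]=[N+:1]=[N-:4]>>C[Si](C)(C)Cc1ccc[n:3]2[c:8]1[n:7][n:1][n:4]2`

`c1cc(C2CCCC2)[c:8]([N:7]=[N+:1]=[N-:4])[n:3]c1>>c1cc(C2CCCC2)[c:8]2[n:7][n:1][n:4][n:3]2c1`

As drawn, from left to right, either reaction is an azide-tetrazole ring closure.

The single change between the two structures is the group on the pyridine ring: the (trimethylsilyl)methyl member carries a methylene linked to a silicon atom with three methyl groups, and the cyclopentyl member carries a saturated five-membered carbon ring, joined through one of its ring carbons. The rest of the two molecules is identical. Each starting molecule is a pyridine with an azide on C8, the ring carbon bonded to the ring nitrogen N3. The azide is a chain of three nitrogens: N7 sits on C8, N1 is the middle atom, and N4 is the free end. In the step as drawn, N3-N4 forms and no bond breaks. C8-N7 gains double-bond character. The changed group sits on the ring carbon next to C8, and C8 stands between that carbon and N3. No bond to that carbon forms or breaks. Each product has a new five-membered ring of N3, C8, N7, N1 and N4, a tetrazole fused to the six-membered ring through N3 and C8, and the changed group stays on its ring carbon.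

Either member's barrier starts from the reactant at its lowest located minimum; at 1.0 kcal/mol or less a gap counts as too close to call; all barriers here are electronic energies in the gas phase; the geometries come from B3LYP-D3(BJ)/def2-SVP for both levels.

At B3LYP/def2-SVP, the (trimethylsilyl)methyl member has a barrier of 20.6 kcal/mol and the cyclopentyl member one of 19.4 kcal/mol: the two lie 1.2 kcal/mol apart, and the cyclopentyl member has the lower barrier.

The barriers at B3LYP-D3(BJ)/def2-SVP are 20.0 kcal/mol for the (trimethylsilyl)methyl member and 19.5 kcal/mol for the cyclopentyl member: 0.5 kcal/mol apart, and so too close to call.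

Between B3LYP/def2-SVP and B3LYP-D3(BJ)/def2-SVP the two barriers move by -0.6 kcal/mol (the (trimethylsilyl)methyl member) and +0.1 kcal/mol (the cyclopentyl member); the gap between the two, counted as the cyclopentyl member's barrier less the (trimethylsilyl)methyl member's, changes from -1.2 kcal/mol to -0.5 kcal/mol, by 0.7 kcal/mol.

Taking the counted pairs of the class together, 424 pairs of 368 reactions, 0.6 kcal/mol is the median size of a barrier's move and 0.1 kcal/mol that of a gap's; eight of ten gaps move by 0.1 kcal/mol or less; where the gap is called at B3LYP/def2-SVP, in 86 pairs, the order holds at B3LYP-D3(BJ)/def2-SVP in 79, turns in none and is too close to call in 7; this pair is among those counted.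

Turning to a further pair of the class, carry the gap over from B3LYP/def2-SVP to B3LYP-D3(BJ)/def2-SVP unchanged and allow 0.1 kcal/mol, which covers eight cases of ten; a single barrier is another matter: its median move, 0.6 kcal/mol, is at least twice the gap's, 0.1 kcal/mol; these numbers leave aside how near either level comes to the truth.

This pair's own move of the gap, 0.7 kcal/mol, lies beyond the 0.1 kcal/mol that covers eight cases of ten; the pair's order, called at B3LYP/def2-SVP, comes too close to call at B3LYP-D3(BJ)/def2-SVP.

How often such an estimate holds was counted on some computed cases of the class; for further cases it may hold less often.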